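Two bonds have to be made in `CC[C:9]#[N+:1][CH2-:7].CC(C)/[CH:2]=[CH:6]\C>>CC[C:9]1=[N:1][CH2:7][C@@H:6](C)[C@H:2]1C(C)C`: C9-C2 and C7-C6. C2-C6, the double bond of the alkene, drops to a single bond. As drawn, from left to right, this step is a 1,3-dipolar cycloaddition of a nitrile ylide to an alkene.

Start with the reactant `CC[C:9]#[N+:1][CH2-:7]`. C9 is triple-bonded to N1, and N1 is bonded to C7. N1 carries the formal positive charge, and C7, a methylene end, carries the formal negative charge. C9 carries the ethyl group. C9 and C7 are the two carbons that have to take on new bonds, and they stand on either side of N1. The other reactant, `CC(C)/[CH:2]=[CH:6]\C`, offers C2 and C6, joined by a double bond. C2 carries the isopropyl group and C6 carries the methyl group, and the two groups are drawn cis on that double bond.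

The pairing as drawn links C9 to C2 and C7 to C6, and N1 stays between C9 and C7. The drawn product `CC[C:9]1=[N:1][CH2:7][C@@H:6](C)[C@H:2]1C(C)C` has a five-membered ring with one nitrogen in it. In that ring C9 is double-bonded to N1, and C2 and C6 keep their groups. Anyone planning this step wants to know where the barrier stands on the path and how high it is.

Bond orders are Wiberg bond orders in the IAO basis and charges are IAO charges. The level is B3LYP-D3(BJ)/def2-SVP in the gas phase, the energies are given in electronic energy and a barrier is counted from the complex of the two partners, unless something else is named. The path has a single stage.

Where does the transition state lie? The transition state is reached at 36% of the stretch of the path in which the bonds change. At that spot the atoms to watch are the pairs that have to join, C9 with C2 and C7 with C6: the point at 36% of the stretch of the path in which the bonds change has an electronic energy at B3LYP-D3(BJ)/def2-SVP in the gas phase of 11.6 kcal/mol above the complex of the two partners, with 2.49 Å for C9-C2 (bond order 0.23), 2.43 Å for C7-C6 (0.25).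

How far have the two forming bonds come at this point? The two forming bonds have made 24% of their change in bond order at the transition state, on average: by that measure (under 40% early, over 60% late) it is early; where it lies on the way, in per cent of the stretch, is another measure.

How high is the barrier that the two reactants have to get over? The calculation gives an 11.6 kcal/mol barrier in electronic energy above the complex of the two partners at B3LYP-D3(BJ)/def2-SVP in the gas phase. Next to it stands a 13.3 kcal/mol barrier in electronic energy above the complex of the two partners at ωB97M-V/def2-TZVP//B3LYP-D3(BJ)/def2-SVP in the gas phase.

Now go on along the path and look again at C9-C2 and C7-C6: the point at 99% of the stretch of the path in which the bonds change has an electronic energy at B3LYP-D3(BJ)/def2-SVP in the gas phase of 44.5 kcal/mol below the complex of the two partners, with 1.78 Å for C9-C2 (bond order 0.90), 1.57 Å for C7-C6 (0.96).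

At 99% of that stretch the path is not yet at its end: the energy there lies 19.8 kcal/mol above the minimum at the product end of the path. The step has a -64.3 kcal/mol reaction energy in electronic energy between the minima at the two ends of the path at B3LYP-D3(BJ)/def2-SVP in the gas phase. This step's reaction energy is better taken from ωB97M-V/def2-TZVP, which on the same geometries gives -71.9 kcal/mol.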